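`N[C:1]1=[CH:8]N[CH2:3][C:9]1=O`

At the saddle point the reacting atoms C1, C8, C3 and C9 form a ring of four atoms, and every bond that changes lies on it or across it. The starting structure `N[C:1]1=[CH:8]N[CH2:3][C:9]1=O` is a five-membered ring in which the methylene carbon C3 stands between the ring nitrogen and the carbonyl carbon C9. C9 is joined to C1, which carries the amino group. C1 is drawn with a double bond to C8, and C8 is joined to the ring nitrogen.

In the product `N[C:1](=[C:9]=O)[CH:8]1N[CH2:3]1` the methylene carbon has changed its partner. C3-C9 breaks, which opens the five-membered ring, and C3-C8 forms, which closes a three-membered ring of C8, the nitrogen and C3. C9 keeps its oxygen and C1 only, so C9-C1 rises to a double bond and a ketene unit results. C1-C8 drops to a single bond and now links the ketene carbon C1 to the small ring. The whole change is written `N[C:1]1=[CH:8]N[CH2:3][C:9]1=O>>N[C:1](=[C:9]=O)[CH:8]1N[CH2:3]1`.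

The saddle point and the minima on both sides were optimised at B3LYP-D3(BJ)/def2-SVP in the gas phase. The other two levels enter as single points on these geometries. Two things are open. By how much does the barrier move when the level is changed? How high is the barrier at each level?

The convention comes first: barriers are counted from the minimum at the reactant end of the path; unless something else is named they are given in electronic energy, in the gas phase, at B3LYP-D3(BJ)/def2-SVP.

The shifts are taken with the related level first, then the one with the other basis set. For the first change the calculation gives the following result: in electronic energy in the gas phase, the change from B3LYP-D3(BJ)/def2-SVP to B3LYP/def2-SVP//B3LYP-D3(BJ)/def2-SVP moves the barrier, counted from the minimum at the reactant end of the path, by 0.6 kcal/mol, which counts as about the same. For the second change the result is this: in electronic energy in the gas phase, the change from B3LYP-D3(BJ)/def2-SVP to ωB97M-V/def2-TZVP//B3LYP-D3(BJ)/def2-SVP moves the barrier, counted from the minimum at the reactant end of the path, by 0.6 kcal/mol, which counts as about the same.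

The barriers themselves come next, in the same order of levels. At the geometry's own level the calculation gives a barrier in electronic energy above the minimum at the reactant end of the path at B3LYP-D3(BJ)/def2-SVP in the gas phase that comes to 86.0 kcal/mol. The first single point gives a barrier in electronic energy above the minimum at the reactant end of the path at B3LYP/def2-SVP//B3LYP-D3(BJ)/def2-SVP in the gas phase that comes to 85.4 kcal/mol. The second single point gives a barrier in electronic energy above the minimum at the reactant end of the path at ωB97M-V/def2-TZVP//B3LYP-D3(BJ)/def2-SVP in the gas phase that comes to 85.5 kcal/mol.

The reaction energies are taken in the same order. For the geometry's own level the calculation yields a reaction energy in electronic energy between the minima at the two ends of the path at B3LYP-D3(BJ)/def2-SVP in the gas phase that comes to 48.6 kcal/mol. The first single point yields a reaction energy in electronic energy between the minima at the two ends of the path at B3LYP/def2-SVP//B3LYP-D3(BJ)/def2-SVP in the gas phase that comes to 47.7 kcal/mol. The second single point yields a reaction energy in electronic energy between the minima at the two ends of the path at ωB97M-V/def2-TZVP//B3LYP-D3(BJ)/def2-SVP in the gas phase that comes to 43.8 kcal/mol.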